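Look at the two structures with me, `[H]/[N:3]=[N+:7](/[CH3:4])N[O-:8]` on the left and `[H]/[N:3]=[N:7]\N[O:8][CH3:4]` on the right. On seeing them, the forecaster thought of a methyl group that walks from one atom to another within one molecule. You can read the frame of that off the drawing yourself. The methyl carbon C4 is bonded to N7, which carries the formal positive charge. The oxygen O8 carries the formal negative charge and is joined to N7 through the amino nitrogen between them. In the product both formal charges are gone and C4 is bonded to O8.

What did the forecaster make of this? The forecaster reasoned that the cancelling of the two charges should release a good deal of energy. It reasoned that the oxygen should act as a good nucleophile and that N7 should be a good leaving group for the methyl. So far the step would look easy. The forecaster argued, however, that the oxygen is tethered on the same side as N7 and could not reach the methyl carbon from the back. It pictured a four-membered cyclic arrangement of C4, N7, the amino nitrogen and O8, with both partial bonds on one face of a flattened methyl. The forecaster expected this arrangement to cost energy, since the two partial bonds could not line up. It expected the relief of charge to take something off that cost again. On the geometry, the forecaster reasoned that a step releasing so much energy should have its saddle point on the reactant side. It expected the bond from C4 to N7 to be stretched but still present, and it expected the bond from C4 to O8 to be still long.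

Now to the calculation, one item after the other. Where does the methyl begin and end? The optimised structures have C4-N7 at 1.46 Å at the reactant end of the path and C4-O8 at 1.42 Å at the product end of the path. How long is the new contact at the top of the path? The saddle point shows C4-O8 at 2.09 Å at the transition state. On this distance, the forecast of 2.15 Å for C4-O8 is 0.06 Å longer than the calculated value and counts as a hit. And the bond that is being given up? The same structure has C4-N7 at 2.12 Å. The forecast of 1.95 Å for C4-N7 is 0.17 Å shorter than the calculated value.

Lengths are one way to ask how far the methyl has travelled; bond orders are another. A word on definitions before you read them: charges are IAO charges and bond orders are Wiberg bond orders in the IAO basis, at B3LYP-D3(BJ)/def2-SVP. In the computed structure you find C4-O8 with a bond order of 0.42 at the transition state and C4-N7 with a bond order of 0.38. Set against the two ends of the path, C4-O8 has covered 43% of the way to its product bond order, and C4-N7 has covered 61% of the way to its product bond order. For the pair, on average the two forming and breaking bonds stand at 52% of their change in bond order. Where on the path does that put the saddle point? The blind forecast that the transition state would be early does not hold: the saddle point is central.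

There remains the height of the climb. You need the convention before any energy: unless something else is named, an energy here is an electronic energy at ωB97M-V/def2-TZVP on geometries from B3LYP-D3(BJ)/def2-SVP in the gas phase, and a barrier is counted from the minimum at the reactant end of the path. How do the two ends of the path compare? The calculation yields a reaction energy in electronic energy between the minima at the two ends of the path at ωB97M-V/def2-TZVP//B3LYP-D3(BJ)/def2-SVP in the gas phase that comes to -18.1 kcal/mol. And how high is the saddle point? Two other functionals on the same structures come out at a barrier of 54.4 kcal/mol in electronic energy above the minimum at the reactant end of the path at B3LYP-D3(BJ)/def2-SVP in the gas phase and a barrier of 56.5 kcal/mol in electronic energy above the minimum at the reactant end of the path at M06-2X/def2-TZVP//B3LYP-D3(BJ)/def2-SVP in the gas phase. The reference value for this step is a barrier of 53.5 kcal/mol in electronic energy above the minimum at the reactant end of the path at ωB97M-V/def2-TZVP//B3LYP-D3(BJ)/def2-SVP in the gas phase. As for the height, the blind forecast of 36.0 kcal/mol for the barrier in electronic energy above the minimum at the reactant end of the path at ωB97M-V/def2-TZVP//B3LYP-D3(BJ)/def2-SVP in the gas phase lies 17.5 kcal/mol under the calculated value.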